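What is drawn has to be read with care before anything is claimed: `O(c1c(C(=O)/C=C/c2ccc(OC(=O)C=C)cc2)c(cc2OC(C)(CCc21)C)OC)C(=O)[CH:9]=[CH2:8].C1CCCCC1[C:7]#[N+:6][O-:1]>>O=C([C@@H:9]1[CH2:8][C:7](C2CCCCC2)=[N:6][O:1]1)Oc1c2c(cc(c1C(/C=C/c1ccc(cc1)OC(=O)C=C)=O)OC)OC(C)(CC2)C`. The substrate carries two esters that each end in a terminal alkene. In the drawing, only the ester on the fused ring system reacts, and the other ester stays as it was. That reacting ester bears the alkene, with C9 attached to the carbonyl carbon and C8 as the terminal methylene carbon. The cyclohexyl nitrile oxide brings C7, which carries the cyclohexyl ring, then N6 and O1. In the product C8-C7 forms, C9-O1 forms, C7-N6 drops to a double bond, and C9-C8 drops to a single bond. As drawn, the step is a cycloaddition of a nitrile oxide to a terminal alkene.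

What can be reasoned from these structures? The forecaster had the drawings, the bonds that change, the method and what was asked, but no number. The forecaster reasoned that the ester group would make the alkene mildly poor in electrons. The forecaster assumed nitrile oxides to be ambiphilic, and it reasoned that the barrier would drop only slightly. The forecaster argued that bending the dipole at N6 and C7 and the partial loss of the alkene pi bond would set the barrier. The forecaster assumed that the large substrate would bind the nitrile oxide, and it reasoned that losing some of that binding would raise the apparent barrier a little. As for the geometry, the forecaster reasoned that the unsubstituted C8 would be the easy site of attack for C7. The forecaster expected the carbon-carbon bond to be the more developed of the two. It expected C9-O1 to remain longer, since the oxygen of the dipole should be more loosely engaged.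

Each of these claims needs a number before it can be weighed. A neural network potential named OrbMol v2 yielded the energies and coordinates. The potential approximates ωB97M-V with def2-TZVPD. Geometries and energies both carry a correction from a small network trained on similar steps at the potential's target DFT level. Numbers mean gas-phase electronic energy, counted from the two partners' complex.

First comes the energy balance between the two sides of the step, which the calculation gives as a reaction energy of -39.9 kcal/mol between the path's two minima. That balance says nothing yet about the climb, so how high is it? The calculation finds a barrier of 17.1 kcal/mol. The blind guess of 14.0 kcal/mol for the barrier ended up 3.1 kcal/mol too low. A single conformer and arrangement of the partners was followed, and a lower one may exist.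

What, then, has happened to the bonds at the saddle point? GFN2-xTB provided the Wiberg bond orders and the charges. Among the bonds of the reactants, the optimised structure shows C9-C8 with a bond order of 1.63 at the transition state, C7-N6 with a bond order of 2.09 and N6-O1 with a bond order of 1.37. The new bonds show C8-C7 with a bond order of 0.29 and C9-O1 with a bond order of 0.18.

A distance means little without a yardstick, and the product supplies one, with C8-C7 at 1.51 Å at the path's product end and C9-O1 measuring 1.43 Å at the end of the path. Now the saddle point itself, beginning with the carbon-carbon bond, where the computed structure has C8-C7 at 2.13 Å in the transition structure. The guess of 2.21 Å for C8-C7 came out 0.08 Å too long. The carbon-oxygen bond remains to be checked, and here the structure has C9-O1 at 2.28 Å in the transition state. The forecast of 2.44 Å for C9-O1 proved 0.16 Å too long.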